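Look at what sits around the reacting atoms in `CCC[CH2:5][C:2](=[O:1])[N-:3][N+:9](C)(C)C>>CCC[CH2:5][N:3]=[C:2]=[O:1].C[N:9](C)C`. C2 is a carbonyl carbon: it carries O1, the butyl chain through its methylene end C5, and N3. And what stands on N3? A formal negative charge, and right beside it N9, which carries a formal positive charge and three methyl groups. So two neighbouring nitrogens bear opposite charges, while the chain sits one atom away from N3, on C2. As drawn, from left to right, this step is a Curtius-type rearrangement of an N-acyl aminimide, the carbon group passing from the acyl carbon to nitrogen as the tertiary amine leaves.

What has to change? Compare the two sides, atom by atom. C5-N3 forms, C5-C2 breaks and N3-N9 breaks. C2-N3 rises to a double bond, and N9 ends up in a neutral amine with its three methyl groups. The saddle point of this step and the minima on both sides were optimised at B3LYP-D3(BJ)/def2-SVP, and each further level you meet here is a single point on those geometries. Two questions are open. How high is the barrier? And how far does its number differ from level to level?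

The setting, unless another is named: electronic energy, B3LYP-D3(BJ)/def2-SVP, the gas phase, with a barrier measured from the reactant at its lowest located minimum. Start with the level of the geometry: the calculation gives a barrier of 33.3 kcal/mol above the reactant at its lowest located minimum, in electronic energy at B3LYP-D3(BJ)/def2-SVP in the gas phase. Now take the next level, where you get a barrier of 37.9 kcal/mol above the reactant at its lowest located minimum, in electronic energy at M06-2X/6-311+G(d,p)//B3LYP-D3(BJ)/def2-SVP in the gas phase. And the remaining level? There the saddle point stands at a barrier of 36.1 kcal/mol above the reactant at its lowest located minimum, in electronic energy at ωB97X-D/def2-TZVP//B3LYP-D3(BJ)/def2-SVP in the gas phase.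

What about the two ends of the step, the reactant on one side and the two products on the other? Begin again with the level of the geometry, which has a reaction energy of -18.1 kcal/mol between the separate, relaxed molecules of the two sides, in electronic energy at B3LYP-D3(BJ)/def2-SVP in the gas phase. The next level brings a reaction energy of -14.6 kcal/mol between the separate, relaxed molecules of the two sides, in electronic energy at M06-2X/6-311+G(d,p)//B3LYP-D3(BJ)/def2-SVP in the gas phase. The remaining level brings a reaction energy of -18.5 kcal/mol between the separate, relaxed molecules of the two sides, in electronic energy at ωB97X-D/def2-TZVP//B3LYP-D3(BJ)/def2-SVP in the gas phase.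

Now go back to the barrier and set each single point against the geometry's own level, in the same order. In electronic energy in the gas phase, the change from B3LYP-D3(BJ)/def2-SVP to M06-2X/6-311+G(d,p)//B3LYP-D3(BJ)/def2-SVP raises the barrier, counted from the reactant at its lowest located minimum, by 4.6 kcal/mol. For the remaining level, in electronic energy in the gas phase, the change from B3LYP-D3(BJ)/def2-SVP to ωB97X-D/def2-TZVP//B3LYP-D3(BJ)/def2-SVP raises the barrier, counted from the reactant at its lowest located minimum, by 2.8 kcal/mol.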